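`[cH:2]1[cH:4][n:8][n:5][cH:10][n:3]1.CC/[CH:9]=[CH:1]/C`

Two bonds have to be made, C4-C1 and C10-C9, and none has to be broken outright: `[cH:2]1[cH:4][n:8][n:5][cH:10][n:3]1.CC/[CH:9]=[CH:1]/C>>CC[C@@H:9]1[C@H:10]2[N:5]=[N:8][C@H:4]([CH:2]=[N:3]2)[C@H:1]1C`.

As drawn, from left to right, this step is a Diels-Alder reaction of an azine with an alkene.

What are the two molecules on the left? One is a triazine, a six-membered ring of three carbons and three nitrogens, with a hydrogen on each carbon. Round the ring the atoms run C2, C4, N8, N5, C10, N3. The other is an open-chain alkene of five carbons. C9 carries an ethyl group and C1 a methyl group, with one hydrogen on each, and the two groups stand trans across C1-C9.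

Where do the new bonds land? C4-C1 joins the methyl-bearing carbon to the ring carbon next to N8. C10-C9 joins the ethyl-bearing carbon to the ring carbon between N5 and N3. These two ring carbons stand opposite each other in the ring.

What stands on the right? One bicyclic molecule, with C4 and C10 as its bridgeheads and three bridges of two atoms each between them. N8-N5 rises to a double bond in one bridge, C2-N3 rises to a double bond in another, and C1-C9 drops to a single bond in the remaining one. C4-N8, N5-C10, C2-C4 and C10-N3 each drop to a single bond.

Both levels are run on one set of geometries, from B3LYP-D3(BJ)/def2-SVP; by reaction energy is meant the difference between the separate, relaxed molecules of the two sides; the comparison is of electronic energies in the gas phase.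

From B3LYP-D3(BJ)/def2-SVP to ωB97M-V/def2-TZVP this step's reaction energy goes from -15.3 kcal/mol to -19.1 kcal/mol: a shift of -3.8 kcal/mol.

Over 586 counted steps of this class, shifts run from -5.1 kcal/mol to -2.7 kcal/mol in eight cases of ten, with a median of -3.8 kcal/mol; this step is among those counted and lies inside that span.

For a further step of this class, the estimate of the reaction energy at ωB97M-V/def2-TZVP is the value at B3LYP-D3(BJ)/def2-SVP less 3.8 kcal/mol; the margin is 1.3 kcal/mol (how far the span above reaches from its median); that margin is on the change of level alone.

On this step -15.3 kcal/mol less 3.8 kcal/mol gives -19.1 kcal/mol, which is the value computed at ωB97M-V/def2-TZVP to the tenth.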